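`N#CC[C:7]1=[CH:8][CH2:9][S:3](=O)(=O)[C@@H:6]1c1ccccc1`

The question: which bonds change when this cyclic sulfone gives up its sulfur, and what does each carbon bear at the end? The reaction as drawn, with a phenyl group on C6 and a cyanomethyl group on the neighbouring C7, is `N#CC[C:7]1=[CH:8][CH2:9][S:3](=O)(=O)[C@@H:6]1c1ccccc1>>N#CC/[C:7]([CH:8]=[CH2:9])=[CH:6]\c1ccccc1.O=[S:3]=O`. As drawn, from left to right, this step is a cheletropic loss of sulfur dioxide from a 3-sulfolene to a diene.

The reactant holds a five-membered ring of one sulfur and four carbons. S3 bears two oxygens, each drawn with a double bond, and its two remaining bonds go to the ring carbons C6 and C9. C6 is the stereocentre of the molecule: besides S3 and C7, it carries one hydrogen and the phenyl group. C9 is a methylene carbon with two hydrogens, bonded to S3 and C8. C8 carries one hydrogen and stands in the double bond of the ring, C8-C7. C7, the other end of that double bond, bears no hydrogen, and its remaining bonds go to C6 and to the methylene carbon of the cyanomethyl group. The cyano group and the phenyl ring are drawn unchanged on both sides of the arrow.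

Two bonds break, C9-S3 and C6-S3, and both belong to S3. Three carbon-carbon bonds change their order. C9-C8 rises to a double bond. C7-C6 rises to a double bond. C8-C7 drops to a single bond.

S3 departs with its two oxygens as sulfur dioxide, `O=S=O`. The organic product, `[CH2:9]=[CH:8]/[C:7](=[CH:6]/c1ccccc1)CC#N`, is an open chain whose new feature is the diene C9, C8, C7, C6. In it, C9 is a terminal methylene, C8 keeps its hydrogen, C7 keeps the cyanomethyl group, and C6, now a double-bond carbon, bears its hydrogen and the phenyl group.

Counted from the reactant at its lowest located minimum; in this class one molecule passes through the saddle point; all at B3LYP-D3(BJ)/def2-SVP in the gas phase, the geometries and harmonic frequencies too. Added here is the change in zero-point energy, the energy that a molecule's vibrations keep even at absolute zero. This reaction's barrier: 19.1 kcal/mol in electronic energy, 17.1 kcal/mol with zero-point energy; the correction is -2.0 kcal/mol. 488 reactions counted for the class: a median correction of -2.0 kcal/mol, four in five between -2.2 kcal/mol and -1.7 kcal/mol. For a further reaction of the class: its electronic barrier less 2.0 kcal/mol, margin 0.3 kcal/mol: enough in at least four of five counted reactions. 19.1 kcal/mol less 2.0 kcal/mol leaves 17.1 kcal/mol; computed: 17.1 kcal/mol; the gap, 0.0 kcal/mol, lies inside the margin. On the same geometries the more reliable ωB97M-V/def2-TZVP gives this step an electronic barrier of 32.6 kcal/mol.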